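Let us put one molecule on the board, `C[C:4]1=[C:1](C)[C@@H:6](Br)[C:5]1=O`, and draw two arrows out of it. It is a four-membered ring ketone: C5 carries the carbonyl oxygen, C6 carries the bromine and a hydrogen, and C4 and C1, each with a methyl group, share the ring double bond. We write the first arrow as `C[C:4]1=[C:1](C)[C@@H:6](Br)[C:5]1=O>>C[C:4](/[C:1](C)=[CH:6]\Br)=[C:5]=O` and the second as `C[C:4]1=[C:1](C)[C@@H:6](Br)[C:5]1=O>>C[C:4](/[C:1](C)=[CH:6]/Br)=[C:5]=O`. Both paths have the same list of bond changes. C5-C6 breaks. C5-C4 rises to a double bond, C1-C6 rises to a double bond, and C4-C1 drops to a single bond. What differs is the name of the new alkene: the product is the Z-alkene `CC(=C=O)/C(C)=C\Br` on one path and the E-alkene `CC(=C=O)/C(C)=C/Br` on the other.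

We need one convention here: by bond order is meant the Wiberg bond order in the IAO basis, by charge the IAO charge, at B3LYP-D3(BJ)/def2-SVP. Now our questions. How stretched is C5-C6 when each path reaches its saddle point? What charge do the two ends of that bond carry there? How high is each barrier above the shared reactant, and what separates the two saddle points?

We take the Z-alkene path now. Its saddle point has a C5-C6 distance of 2.19 Å at the Z-alkene transition state, with a charge of 0.41 e on C5. Then we turn to the E-alkene path, keeping the same bond and the same atom in view. Its saddle point has a C5-C6 distance of 2.13 Å at the E-alkene transition state, with a charge of 0.39 e on C5.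

So we come to the energies of the two saddle points. What follows is electronic energy at ωB97M-V/def2-TZVP on geometries from B3LYP-D3(BJ)/def2-SVP in the gas phase wherever nothing else is named, with each barrier counted from the reactant at its lowest located minimum. The calculation finds that from the Z-alkene path to the E-alkene path the barrier in electronic energy above the reactant at its lowest located minimum at ωB97M-V/def2-TZVP//B3LYP-D3(BJ)/def2-SVP in the gas phase goes down by 8.4 kcal/mol, from 37.6 kcal/mol to 29.2 kcal/mol. On these barriers, the E-alkene path is favoured over the Z-alkene path, of the paths computed.

What sets the two saddle points apart? We begin with the breaking bond itself. In the optimised structures, C5-C6 at the Z-alkene transition state, 2.19 Å, is longer than that bond at the E-alkene transition state, 2.13 Å. Then we look at the other end of that bond, the carbon with the bromine on it. There, the charge on C6 at the Z-alkene transition state, -0.31 e, and that at the E-alkene transition state, -0.30 e, are about the same. And where along its path does each saddle point stand? In the calculation, the transition state is late in both paths.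

We still have the two products to compare, each relaxed and on its own. Their drawn structures differ only in the alkene geometry, and we ask what that comes to in energy. Computed for the two sides, the reaction energy in electronic energy between the separate, relaxed molecules of the two sides at ωB97M-V/def2-TZVP//B3LYP-D3(BJ)/def2-SVP in the gas phase on the Z-alkene path, 8.5 kcal/mol, is higher than that on the E-alkene path, 6.1 kcal/mol.

One question remains on the board: what do the two barriers look like with the method used for the geometries? The calculation has it that the barrier in electronic energy above the reactant at its lowest located minimum at B3LYP-D3(BJ)/def2-SVP in the gas phase on the E-alkene path, 26.3 kcal/mol, is lower than that on the Z-alkene path, 35.1 kcal/mol.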